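Take a good look at the board, everyone. We begin at the reactant end of the path, where you have two molecules and every bond is still as drawn on the left: `c1ccc([N+:9](=[CH2:1])[O-:5])cc1.C1COC([C:6]#[CH:2])O1>>c1ccc([N:9]2[CH2:1][C:6](C3OCCO3)=[CH:2][O:5]2)cc1`.

Start with the left partner, `[CH2:1]=[N+:9]([O-:5])c1ccccc1`. N9 carries a phenyl ring, it is doubly bonded to the methylene end C1 and singly bonded to O5, and as drawn it bears the formal positive charge while O5 bears the formal negative one. So you have a chain of three atoms, C1, N9 and O5, with a carbon at one end and an oxygen at the other.

Now the right partner, `[CH:2]#[C:6]C1OCCO1`. Here C6 and C2 are joined by a triple bond. C2 carries a hydrogen, and C6 carries a five-membered ring with two oxygens in it, attached through the ring carbon that lies between those oxygens.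

Then read the right side of the arrow, `[CH:2]1=[C:6](C2OCCO2)[CH2:1][N:9](c2ccccc2)[O:5]1`. You will find a new ring of five atoms there: N9, C1, C6, C2 and O5. Two bonds form, C1-C6 and O5-C2. C1-N9 drops to a single bond, and C6-C2, drawn triple on the left, is drawn double on the right. The phenyl ring stays on N9, and the ring with two oxygens stays on C6.

The step drawn here, read from left to right, is a 1,3-dipolar cycloaddition of a nitrone to an alkyne.

You need two conventions for the walk along the path. Unless something else is named, barriers are counted from the complex of the two partners and given in electronic energy, in the gas phase, at B3LYP-D3(BJ)/def2-SVP. Charges are IAO charges and bond orders are Wiberg bond orders in the IAO basis.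

Now keep your eyes on two pairs of atoms, C1 with C6 and O5 with C2. 25% into the stretch of the path in which the bonds change, the electronic energy at B3LYP-D3(BJ)/def2-SVP in the gas phase stands at 10.4 kcal/mol above the complex of the two partners; C1-C6 is 2.38 Å long (bond order 0.17), O5-C2 is 2.33 Å long (0.16).

Where does the transition state lie? 38% of the stretch of the path in which the bonds change lies before the transition state.

How high is it? The climb comes out as a 12.0 kcal/mol barrier above the complex of the two partners, in electronic energy at B3LYP-D3(BJ)/def2-SVP in the gas phase. Right beside it stands a 15.2 kcal/mol barrier above the complex of the two partners, in electronic energy at ωB97M-V/def2-TZVP//B3LYP-D3(BJ)/def2-SVP in the gas phase.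

How far have the two forming bonds come at the transition state? Early or late is judged here by the bond orders: on average the two forming bonds have come 29% of their way at the transition state (early under 40%, late over 60%), which makes it early; the place on the way, in per cent of the stretch, is a second measure. The path runs in one stage.

Stay with C1 and C6, and with O5 and C2, on the other side of the transition state. 49% into the stretch of the path in which the bonds change, the electronic energy at B3LYP-D3(BJ)/def2-SVP in the gas phase stands at 10.1 kcal/mol above the complex of the two partners; C1-C6 is 2.04 Å long (bond order 0.50), O5-C2 is 2.07 Å long (0.42).

The point at 49% of that stretch is not the path's end: its energy stands 58.7 kcal/mol above the minimum at the product end of the path. The calculation gives a reaction energy of -48.6 kcal/mol between the minima at the two ends of the path, in electronic energy at B3LYP-D3(BJ)/def2-SVP in the gas phase.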